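How far along its path does the saddle point of this step lie, and does the step stand with the others of its class?

Start with the groups on the drawing: `CC(=O)[C:1]1=[CH:4][C@H:11]2[O:9][C:6](=O)[C@:8]1(C(F)(F)F)[CH:7]=[CH:2]2>>O=[C:6]=[O:9].CC(=O)[c:1]1[c:8](C(F)(F)F)[cH:7][cH:2][cH:11][cH:4]1`. The trifluoromethyl group sits on C8, one of the two bridgehead carbons of the adduct. C8 carries no hydrogen: its four bonds go to C1, C6, C7 and the carbon of the trifluoromethyl group. C1 is bonded directly to C8, and it carries the acetyl group, so the two substituents stand on neighbouring carbons. The other bridgehead, C11, carries one hydrogen and is bonded to C2, C4 and O9. C2, C4 and C7 each carry one hydrogen as well. C6 carries the carbonyl oxygen and no hydrogen, and it is joined to C8 and to O9.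

The step drawn here, read from left to right, is a retro-Diels-Alder loss of carbon dioxide from the bicyclic adduct of a 2-pyrone and an alkyne.

Now trace what happens between the two sides. One bridge between C8 and C11 runs through C1 and C4, one through C7 and C2, and one through C6 and O9. Each pair of bridges, with the two bridgehead carbons, closes a ring of six atoms.

The drawing shows two bonds that break, C8-C6 and C11-O9, and none that forms. With these two bonds gone, the bridge of C6 and O9 leaves as carbon dioxide. O9-C6 rises to a double bond, and C6 then has a double bond to each of its two oxygens.

The carbon ring of C1, C4, C11, C2, C7 and C8 stays in one piece. In the adduct, C1-C4 and C7-C2 are drawn double, while C8-C7, C8-C1, C2-C11 and C11-C4 are drawn single. In the product these bonds belong to a benzene ring. The acetyl group stays on C1 and the trifluoromethyl group stays on C8, still on neighbouring carbons. C7, C2, C11 and C4 are the remaining ring positions, and each keeps its one hydrogen.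

Energies are electronic, at B3LYP-D3(BJ)/def2-SVP in the gas phase, counted from the minimum at the reactant end of the path; how far a bond has come means the share made of its change in Wiberg bond order between the path's two ends. The barrier comes to 15.3 kcal/mol, the reaction energy to -55.1 kcal/mol. At the saddle point C8-C6 measures 1.78 Å (bond order 0.62) and C11-O9 measures 1.91 Å (bond order 0.45). On the mean the two breaking bonds have come 39% of their way at the saddle point; the 372 steps of its class computed alike show a median of 39%, eight of ten between 36% and 41%: this step lies inside that span. Up to a reaction energy of -53.4 kcal/mol, their median, these steps make up the more downhill half, with saddle points at a median of 39%; the other half at 39%: within a point of each other: in this class the two halves do not part; this step is of the more downhill half. Three classes, computed alike and ordered by their median reaction energies, each with that median and, behind it, the median of how far the bonds have come at its saddle points: this step's class, 372 steps: -53.4 kcal/mol, 39%; an uncatalysed four-centre hydrosilylation of carbon dioxide, 44 steps: -12.1 kcal/mol, 49%; a four-centre beta-elimination of a 2-substituted ethylsilane, 117 steps: -7.2 kcal/mol, 54%. Of every 100 steps of this step's class 0 have the bond in C8-C6's place further along at the saddle point, 83 the one in C11-O9's place, and in 17 the two are level or no call can be made; in this step C11-O9 is the further along. Eight of ten or more of the steps of this step's class keep within 3 points of its median; allow for as much on a next step of the class.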